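`FC(F)[C:4]#[N+:9][CH2-:1].CC[C:8](C(F)(F)F)=[O:3]`

We have two bonds to make on this board, C4-C8 and C1-O3, in the step `FC(F)[C:4]#[N+:9][CH2-:1].CC[C:8](C(F)(F)F)=[O:3]>>CC[C@:8]1(C(F)(F)F)[C:4](C(F)F)=[N:9][CH2:1][O:3]1`. The drawing breaks none outright, C8-O3 drops to a single bond, and C4-N9 drops from a triple to a double bond. On the left, C4 carries the difluoromethyl group, and N9 links it to the methylene carbon C1. C8 is the carbonyl carbon, and it bears an ethyl group and a trifluoromethyl group. The product `CC[C@@]1(C(F)(F)F)OCN=C1C(F)F` holds a five-membered ring.

The step drawn here, read from left to right, is a 1,3-dipolar cycloaddition of a nitrile ylide to a carbonyl group.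

Now the questions for the board. How high is the saddle point above the complex of the two partners? And how does that figure move when we change the kind of energy, then the method, then the medium?

What follows is electronic energy at ωB97M-V/def2-TZVP on geometries from B3LYP-D3(BJ)/def2-SVP in the gas phase, with each barrier counted from the complex of the two partners, wherever nothing else is named. The calculation puts the step at a barrier of 3.2 kcal/mol above the complex of the two partners, in electronic energy at ωB97M-V/def2-TZVP//B3LYP-D3(BJ)/def2-SVP in the gas phase.

We go through the kinds of energy one at a time. Zero-point energy is the vibrational energy that a molecule retains even in its lowest state. Including it, the saddle point stands at a barrier of 3.8 kcal/mol above the complex of the two partners, in electronic energy with zero-point energy at ωB97M-V/def2-TZVP//B3LYP-D3(BJ)/def2-SVP in the gas phase. Enthalpy is the next kind, and with it we read a barrier of 2.8 kcal/mol above the complex of the two partners, in enthalpy at ωB97M-V/def2-TZVP//B3LYP-D3(BJ)/def2-SVP in the gas phase. Free energy brings us to a barrier of 7.3 kcal/mol above the complex of the two partners, in free energy (harmonic, 1 atm) at ωB97M-V/def2-TZVP//B3LYP-D3(BJ)/def2-SVP in the gas phase. We then treat the low modes differently, and the step shows a barrier of 5.8 kcal/mol above the complex of the two partners, in free energy (low modes after Grimme, 1 atm) at ωB97M-V/def2-TZVP//B3LYP-D3(BJ)/def2-SVP in the gas phase. The standard state is the last thing we change on this side of the board. The harmonic treatment now has a barrier of 7.3 kcal/mol above the complex of the two partners, in free energy (harmonic, 1 M) at ωB97M-V/def2-TZVP//B3LYP-D3(BJ)/def2-SVP in the gas phase. The low-mode treatment has a barrier of 5.8 kcal/mol above the complex of the two partners, in free energy (low modes after Grimme, 1 M) at ωB97M-V/def2-TZVP//B3LYP-D3(BJ)/def2-SVP in the gas phase.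

Now we keep the structures and change the method. Keeping the structures of the saddle point and of the minima on both sides as B3LYP-D3(BJ)/def2-SVP gave them, the barrier in electronic energy above the complex of the two partners in the gas phase is 2.3 kcal/mol at B3LYP-D3(BJ)/def2-SVP, 3.5 kcal/mol at B3LYP-D3(BJ)/def2-TZVP, 3.3 kcal/mol at M06-2X/6-311+G(d,p), 3.7 kcal/mol at M06-2X/def2-TZVP and 3.2 kcal/mol at ωB97M-V/def2-TZVP. Set against the geometry's own level, in electronic energy in the gas phase, the change from B3LYP-D3(BJ)/def2-SVP to B3LYP-D3(BJ)/def2-TZVP//B3LYP-D3(BJ)/def2-SVP raises the barrier, counted from the complex of the two partners, by 1.2 kcal/mol. Staying with that reference, in electronic energy in the gas phase, the change from B3LYP-D3(BJ)/def2-SVP to M06-2X/def2-TZVP//B3LYP-D3(BJ)/def2-SVP raises the barrier, counted from the complex of the two partners, by 1.4 kcal/mol. For the third comparison, in electronic energy in the gas phase, the change from B3LYP-D3(BJ)/def2-SVP to M06-2X/6-311+G(d,p)//B3LYP-D3(BJ)/def2-SVP moves the barrier, counted from the complex of the two partners, by 1.0 kcal/mol: the two values count as about the same.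

One question from our list remains. Going from the gas phase to a conductor-like polarizable continuum model of acetonitrile at B3LYP-D3(BJ)/def2-SVP, in electronic energy, lowers the barrier, counted from the complex of the two partners, by 1.1 kcal/mol. Beside it, going from the gas phase to the SMD (solvation model based on density) continuum model of acetonitrile at B3LYP-D3(BJ)/def2-SVP, in electronic energy, moves the barrier, counted from the complex of the two partners, by 0.8 kcal/mol: the two values count as about the same. A second solvent comes up now, and going from the gas phase to a conductor-like polarizable continuum model of toluene at B3LYP-D3(BJ)/def2-SVP, in electronic energy, moves the barrier, counted from the complex of the two partners, by 0.6 kcal/mol: the two values count as about the same. Then, going from the gas phase to the SMD (solvation model based on density) continuum model of toluene at B3LYP-D3(BJ)/def2-SVP, in electronic energy, moves the barrier, counted from the complex of the two partners, by 0.0 kcal/mol: the two values count as about the same.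

Where does the step lead? The path ends at a reaction energy that comes to -50.8 kcal/mol between the minima at the two ends of the path, in electronic energy at B3LYP-D3(BJ)/def2-SVP in the gas phase. The step reaches a reaction energy that comes to -56.6 kcal/mol between the minima at the two ends of the path, in electronic energy at ωB97M-V/def2-TZVP//B3LYP-D3(BJ)/def2-SVP in the gas phase.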